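Student: If I quote a barrier for this loss of dihydrogen from the cyclopropane diol, how much does the number depend on the level I name?

Tutor: Let us read the structures before any number. The reactant `O[C@@H]1[C@H:8]([OH:4])[C@@H:1]1[CH3:9]` is a three-membered carbon ring. C8 carries a hydroxyl group, O4 with H4. C1, bonded to C8 in that ring, carries the methyl group C9, and H9 is one of the hydrogens on C9. The third ring carbon carries a second hydroxyl group, which keeps all its bonds. The products are `O[C@H]([CH:8]=[O:4])[CH:1]=[CH2:9]` and `[H][H]`.

Now compare the two sides. C1-C8 breaks, so the small ring opens. O4-H4 breaks and C9-H9 breaks, and H9-H4 forms, which gives the dihydrogen molecule. C8-O4 rises to a double bond, the aldehyde group. C9-C1 rises to a double bond, the vinyl group. At the saddle point the reacting atoms form a ring of six atoms: H4, O4, C8, C1, C9 and H9.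

The saddle point and the minima on both sides were optimised at B3LYP-D3(BJ)/def2-SVP; the other levels are single points on those geometries. What is open, then? How high is the barrier at each level? What does the step cost from end to end? By how much does each of the other levels differ from the geometry's own?

A convention comes before the energies: barriers are counted from the minimum at the reactant end of the path; unless something else is named they are given in electronic energy, in the gas phase, at B3LYP-D3(BJ)/def2-SVP.

For the barriers, with the saddle point and the minima on both sides kept as optimised at B3LYP-D3(BJ)/def2-SVP, the barrier in electronic energy above the minimum at the reactant end of the path in the gas phase comes to 51.8 kcal/mol at B3LYP-D3(BJ)/def2-SVP, 60.3 kcal/mol at M06-2X/def2-TZVP and 59.3 kcal/mol at ωB97M-V/def2-TZVP.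

Next, the reaction energies, in the same order of levels. The geometry's own level yields a reaction energy in electronic energy between the minima at the two ends of the path at B3LYP-D3(BJ)/def2-SVP in the gas phase that comes to 16.1 kcal/mol. The second level in the row has a reaction energy in electronic energy between the minima at the two ends of the path at M06-2X/def2-TZVP//B3LYP-D3(BJ)/def2-SVP in the gas phase that comes to 20.2 kcal/mol. The third has a reaction energy in electronic energy between the minima at the two ends of the path at ωB97M-V/def2-TZVP//B3LYP-D3(BJ)/def2-SVP in the gas phase that comes to 17.9 kcal/mol.

That leaves the shifts in the barrier against the geometry's own level. In the calculation, going from B3LYP-D3(BJ)/def2-SVP to M06-2X/def2-TZVP//B3LYP-D3(BJ)/def2-SVP, in electronic energy in the gas phase, raises the barrier, counted from the minimum at the reactant end of the path, by 8.5 kcal/mol. Likewise, going from B3LYP-D3(BJ)/def2-SVP to ωB97M-V/def2-TZVP//B3LYP-D3(BJ)/def2-SVP, in electronic energy in the gas phase, raises the barrier, counted from the minimum at the reactant end of the path, by 7.5 kcal/mol.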